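`C[C@@H:5](c1ccoc1)[OH:7].C[N:3]=[CH2:6]>>C[C:5](c1ccoc1)=[O:7].C[NH:3][CH3:6]`

`C[C@H:5](C1CCC1)[OH:7].C[N:3]=[CH2:6]>>C[C:5](C1CCC1)=[O:7].C[NH:3][CH3:6]`

One class holds both reactions shown: taken from left to right as drawn, either one is an uncatalysed transfer of two hydrogens from an alcohol to an imine.

One swap separates the two drawings: the group on C5 is a 3-furyl group in the 3-furyl member and a cyclobutyl group in the cyclobutyl member. The 3-furyl group is a five-membered ring with one oxygen in it; the cyclobutyl group is a four-membered ring of carbons. Now the two ends, the same for both members. On the left-hand side stand a secondary alcohol, where C5 carries O7, H5 and a methyl group besides the varied group, and the imine, with C6 double-bonded to N3 and a methyl group on N3. On the right-hand side stand a methyl ketone and dimethylamine. Two bonds on the right-hand side are new: H5-C6 forms, and H7-N3 forms. Two from the left-hand side are gone: H5-C5 breaks, and O7-H7 breaks. C5-O7 rises to a double bond, the ketone's, and C6-N3 drops to a single bond. C6 is now a methyl group on N3, which also carries the former H7. As for the varied group, it is bonded directly to C5 on both sides, so it sits on an atom whose bonds change, in the alcohol on the left and in the ketone on the right.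

What is compared throughout is the electronic reaction energy in the gas phase; the structures of reactants and products were optimised once, at B3LYP-D3(BJ)/def2-SVP, and both levels use them; which member has the lower, that is the more negative, reaction energy is said only for differences above 1.0 kcal/mol; one definition serves both members: right-hand side less left-hand side, taken between the separate, relaxed molecules of the two sides.

For the reaction energy at B3LYP/def2-SVP the calculation returns -16.7 kcal/mol for the 3-furyl member and -13.6 kcal/mol for the cyclobutyl member, so that the 3-furyl member lies 3.1 kcal/mol lower.

The 3-furyl member has a reaction energy of -16.2 kcal/mol at B3LYP-D3(BJ)/def2-SVP, the cyclobutyl member one of -12.9 kcal/mol; the two differ by 3.3 kcal/mol, with the 3-furyl member the lower.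

Subtracting the 3-furyl member's reaction energy from the cyclobutyl member's gives the energy of a formal exchange: the cyclobutyl member's reaction forwards, the 3-furyl member's backwards.

The 3-furyl member's reaction energy shifts by +0.5 kcal/mol between B3LYP/def2-SVP and B3LYP-D3(BJ)/def2-SVP; the cyclobutyl member's shifts by +0.7 kcal/mol; the difference reads +3.1 kcal/mol at B3LYP/def2-SVP and +3.3 kcal/mol at B3LYP-D3(BJ)/def2-SVP and so changes by 0.2 kcal/mol.

The count for this class covers 169 pairs built from 157 reactions: a reaction energy shifts by 0.5 kcal/mol in the median, a difference by 0.2 kcal/mol (sizes only); eight in ten differences change by 0.6 kcal/mol at most; ranking is possible at B3LYP/def2-SVP for 117 pairs: at B3LYP-D3(BJ)/def2-SVP the ranking comes out the same in 109, opposite in none, too close to call in 8; this pair is one of the pairs counted for the class.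

Given a further pair from this class, take the difference as it stands at B3LYP/def2-SVP and use that value at B3LYP-D3(BJ)/def2-SVP: eight pairs out of ten stay within 0.6 kcal/mol; in 109 of the 117 ranked pairs the lower member stays the same; for a single reaction energy the median shift is 0.5 kcal/mol: at least twice a difference's 0.2 kcal/mol; agreement between the two settings is counted; the accuracy of either level is a separate matter.

In this pair the difference changes by 0.2 kcal/mol, within the rule's 0.6 kcal/mol; and the 3-furyl member keeps the lower reaction energy from B3LYP/def2-SVP to B3LYP-D3(BJ)/def2-SVP.

How often such an estimate holds was counted on some computed cases of the class; for further cases it may hold less often.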